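A: What does this step do to its two molecules, and how high is its barrier?

B: Start with the groups on the reacting atoms, as drawn in `C[c:9]1[n:4][n:6][cH:10][n:11][n:1]1.CCO[C:5]#[CH:3]>>CCO[C:5]1=[CH:3][C@H:10]2[N:6]=[N:4][C@:9]1(C)[N:1]=[N:11]2`. As drawn, from left to right, this step is a Diels-Alder reaction of an azine with an alkyne. The azine `C[c:9]1[n:4][n:6][cH:10][n:11][n:1]1` is a six-membered ring of four nitrogen atoms and two carbon atoms, in the order C9, N4, N6, C10, N11, N1. C9 carries a methyl group and has N1 and N4 as its ring neighbours. C10 carries a hydrogen and has N6 and N11 as its ring neighbours. The alkyne `[CH:3]#[C:5]OCC` has a carbon-carbon triple bond between C5 and C3: C5 carries the ethoxy group through its oxygen, and C3 carries a hydrogen. Two bonds form. C9-C5 joins the methyl-bearing ring carbon to the ethoxy-bearing alkyne carbon, and C10-C3 joins the two carbons that carry hydrogen. C5-C3 becomes a double bond. N1-N11 and N4-N6 each rise to a double bond, while C9-N1, C9-N4, N11-C10 and N6-C10 each drop to a single bond. The product is bicyclic: three bridges of two atoms each, two of nitrogen and one of carbon, link C9, which bears the methyl group, to C10, which bears its hydrogen. B3LYP-D3(BJ)/def2-SVP for energies, geometries and harmonic frequencies alike, ideal gases at 298.15 K and 1 atm each; in this class two molecules meet at the saddle point, and barriers count from the separated molecules. To reach a free energy of activation the electronic barrier is corrected for zero-point energy, for thermal enthalpy and, through minus the temperature times its change, for entropy. A correction of +15.0 kcal/mol leads from this step's barrier of 12.2 kcal/mol in electronic energy to 27.2 kcal/mol in free energy. At the saddle point the two partners travel and tumble as one body; the free motion that is lost shows in the entropy term, +14.5 kcal/mol by itself. With 182 of the class's steps counted the median correction is +14.5 kcal/mol; four in five range from +12.5 kcal/mol to +16.4 kcal/mol; the step told here lies inside that range. For a further step of the class: its electronic barrier plus 14.5 kcal/mol, margin 2.0 kcal/mol: enough in at least four of five counted steps. For this step the sum is 26.7 kcal/mol, the computed barrier 27.2 kcal/mol: a gap of 0.5 kcal/mol, inside the margin.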